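`COC(=O)[CH:9]=[N+:7]=[N-:4].c1coc([C:8]#[CH:3])n1`

C9-C8 and N4-C3 are the two bonds to make here, and the drawing marks none as broken: `COC(=O)[CH:9]=[N+:7]=[N-:4].c1coc([C:8]#[CH:3])n1>>COC(=O)[C@H:9]1[N:7]=[N:4][CH:3]=[C:8]1c1ncco1`. As drawn, from left to right, this step is a 1,3-dipolar cycloaddition of a diazo compound to an alkyne. The left side has two molecules. One is methyl diazoacetate. Its C9 carries a hydrogen and the methyl ester group and has a double bond to N7. N7 is formally positive, and N4, at the end of the chain, is formally negative. The other molecule is a terminal alkyne with a triple bond between C8 and C3. C3 carries a hydrogen, and C8 carries an oxazole ring through the ring carbon that lies between its oxygen and its nitrogen. The right side has one molecule, a five-membered ring made of C9, N7, N4, C3 and C8. C9-C8 forms and links the carbon with the ester group to the carbon with the oxazole ring. N4-C3 forms and links the end nitrogen to the terminal alkyne carbon. C9-N7 drops to a single bond. C8-C3 is a double bond on the product side, where the alkyne had a triple bond. N7 and N4 carry no formal charge in the product. C9 is now a saturated ring carbon and a stereocentre, drawn with one configuration. The class is one in which two molecules become one; each reaction energy is the difference between the separate, relaxed molecules of the two sides: what the product side has, less what the reactant side has; a single level serves throughout, B3LYP-D3(BJ)/def2-SVP in the gas phase, for geometries and harmonic frequencies too. In electronic energy the reaction energy is -50.8 kcal/mol, with zero-point energy -46.4 kcal/mol: this step's correction comes to +4.4 kcal/mol. Every vibration keeps some energy even at absolute zero, its zero-point energy; two molecules end as one, so free motion has turned into further vibrations, and the product side holds more zero-point energy. Whatever the class, over 22,029 computed steps in which two molecules become one, the largest with 28 non-hydrogen atoms, the correction has a median of +4.5 kcal/mol, and four in five lie between +3.4 kcal/mol and +5.6 kcal/mol; so a step of no known class is estimated by its electronic reaction energy plus 4.5 kcal/mol, with 1.1 kcal/mol as the margin. That margin comes from the classes counted, most of them cycloadditions, and holds less often outside them. In this class by itself 479 steps are counted: a median correction of +4.5 kcal/mol, with four in five from +3.7 kcal/mol to +5.4 kcal/mol; this step's own correction lies inside that range. The finer rule puts the reaction energy with zero-point energy of a further step of the class at its electronic reaction energy plus 4.5 kcal/mol, margin 0.9 kcal/mol, as far as that range reaches from the median; what the margin covers is the correction's spread, not the error of a reaction energy. This step by the coarser rule: -46.3 kcal/mol, against -46.4 kcal/mol from the calculation, a gap of 0.1 kcal/mol, inside that rule's margin of 1.1 kcal/mol. By the class's rule the estimate is -50.8 kcal/mol plus 4.5 kcal/mol, or -46.3 kcal/mol: a gap of 0.1 kcal/mol to the computed -46.4 kcal/mol, inside that rule's margin of 0.9 kcal/mol; here the two rules come equally near.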